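`C[C:7](C)=[S+:1][O-:6].C[C:8]#[C:3]c1cccc(Cl)c1`

Two bonds have to form: C7-C8 and O6-C3. C7-S1, a double bond as drawn, drops to a single bond, and C8-C3 goes from a triple bond to a double bond. C7, S1, O6, C3 and C8 end up in a ring of five atoms. The drawn step for one partner is `C[C:7](C)=[S+:1][O-:6].C[C:8]#[C:3]c1cccc(Cl)c1>>C[C:7]1(C)[S:1][O:6][C:3](c2cccc(Cl)c2)=[C:8]1C`, and for the other it is `C[C:7](C)=[S+:1][O-:6].C[C:8]#[C:3]C(F)(F)F>>C[C:7]1(C)[S:1][O:6][C:3](C(F)(F)F)=[C:8]1C`.

The one change is the group on C3: 3-chlorophenyl in one member, trifluoromethyl in the other. The partner `C[C:7](C)=[S+:1][O-:6]` is identical in both, and C8 carries a methyl group in both. C3 gains a bond, O6-C3, so the varied group sits directly on a reacting atom, and C8, which gains C7-C8, is one atom away from it.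

Open points. How far does the barrier move with this swap? Which new bond responds, O6-C3 at the substituted carbon or C7-C8 one atom further off? Where does the charge on the reacting atoms differ?

For the energies, the level is ωB97M-V/def2-TZVP//B3LYP-D3(BJ)/def2-SVP in the gas phase and the energies are given in electronic energy, unless something else is named; a barrier is counted from the complex of the two partners. In the calculation, going from the trifluoromethyl member to the 3-chlorophenyl member raises the barrier in electronic energy above the complex of the two partners at ωB97M-V/def2-TZVP//B3LYP-D3(BJ)/def2-SVP in the gas phase by 5.4 kcal/mol, from 27.7 kcal/mol to 33.1 kcal/mol.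

Now the two transition states, each with the reacting atoms in a ring of five atoms. The bond orders are of Wiberg's kind, in the IAO basis and the charges are IAO charges, at B3LYP-D3(BJ)/def2-SVP. Start at the carbon carrying the group: in the optimised structures, O6-C3 at the transition state of the trifluoromethyl member, 2.03 Å, is shorter than that bond at the transition state of the 3-chlorophenyl member, 2.28 Å. Then the other new bond: C7-C8 at the transition state of the 3-chlorophenyl member, 2.16 Å, is shorter than that bond at the transition state of the trifluoromethyl member, 2.35 Å. Which bond has come further inside the 3-chlorophenyl member? At the transition state of the 3-chlorophenyl member, C7-C8 is further along than O6-C3. And where do these saddle points sit on the path? Computed, the transition state is early in both members. Both steps end in the ring, and for that end the calculation has it that the reaction energy in electronic energy between the minima at the two ends of the path at ωB97M-V/def2-TZVP//B3LYP-D3(BJ)/def2-SVP in the gas phase for the trifluoromethyl member, -42.8 kcal/mol, is lower than that for the 3-chlorophenyl member, -38.2 kcal/mol.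

Back to the saddle points for the charges. On the carbon carrying the group, the charge on C3 at the transition state of the trifluoromethyl member, -0.04 e, is more negative than that at the transition state of the 3-chlorophenyl member, 0.02 e. Next come C7 and C8: the two members are about the same in the charge on C7 and the charge on C8, all at the transition state. The oxygen of the new O6-C3 bond remains: the charge on O6 at the transition state of the 3-chlorophenyl member, -0.72 e, is more negative than that at the transition state of the trifluoromethyl member, -0.67 e. Does the charge on O6 go along with the barrier in this pair?

In this pair the lower barrier in electronic energy above the complex of the two partners at ωB97M-V/def2-TZVP//B3LYP-D3(BJ)/def2-SVP in the gas phase goes with the less negative charge on O6 at the transition state.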